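Which bonds have to be made and broken in `C[C:4]([CH3:5])=[C:7](c1ccncc1)[CH:2]=[O:3]>>C[C:4](=[CH2:5])/[C:7](c1ccncc1)=[CH:2]\[OH:3]`? You make H5-O3 and you break H5-C5. As drawn, from left to right, this step is a [1,5] sigmatropic shift of hydrogen from a methyl group, cis to the carbonyl group, to the oxygen of an enone or enal, giving a dienol. Now look at the reactant with me. What do you have on the left? An aldehyde: C2 carries one hydrogen, is double-bonded to O3 and is single-bonded to C7. C7 is double-bonded to C4 and also bears a pyridine ring, joined through the carbon opposite its nitrogen. C4 bears two methyl groups, and C5 is the carbon of the one that gives up H5. What must happen along the chain from C5 to O3? You can read it off the drawing: C5-C4 rises to a double bond, C4-C7 drops to a single bond, C7-C2 rises to a double bond, and C2-O3 drops to a single bond. And what stands on the right? A dienol: O3 now bears the former H5 as a hydroxyl group, C5 is a methylene end, and the drawing places O3 cis to C4 across C7-C2. Electronic energies in the gas phase, barriers from the reactant at its lowest located minimum; both levels on geometries from B3LYP-D3(BJ)/def2-SVP. +3.3 kcal/mol: by so much this step's barrier moves from B3LYP-D3(BJ)/def2-SVP, 25.0 kcal/mol, to ωB97M-V/def2-TZVP, 28.3 kcal/mol. The moves of 225 steps computed alike in its class have the median +2.9 kcal/mol; between +2.1 kcal/mol and +3.7 kcal/mol fall eight of ten moves: this step lies inside that span. On a next step computed alike the B3LYP-D3(BJ)/def2-SVP barrier and the class's median together estimate the barrier that ωB97M-V/def2-TZVP would give, allowance 0.8 kcal/mol: the sum lay that near in eight of ten or more of the steps counted. The bare distance between this step's two barriers is 3.3 kcal/mol; the sum with the median is 27.9 kcal/mol, 0.4 kcal/mol the distance left: within the allowance. The 225 steps counted include this step.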